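In `CO[C:9]1=[C:4](C(C)(C)C)[CH2:7][O:8][C:1](=O)[CH2:5]1>>CO[C:9]([C:4](C(C)(C)C)=[CH2:7])=[CH2:5].O=[C:1]=[O:8]`, the bonds to be broken are C5-C1 and C7-O8, and the bonds to be made are the second bonds of C5-C9, C4-C7 and O8-C1.

The step drawn here, read from left to right, is a retro-hetero-Diels-Alder loss of carbon dioxide from a 3,6-dihydro-2-pyranone to a diene.

The ring of the reactant has six atoms, five carbons and one oxygen. C9 carries a methoxy group and C4 a tert-butyl group, and the ring double bond C9-C4 joins them. C5 and C7 are both methylene carbons: C5 links C9 to the carbonyl carbon C1, and C7 links C4 to the ester oxygen O8. C1 also bears a carbonyl oxygen outside the ring. In the diene, C9-C4 drops to a single bond between the two new double bonds, and C5 and C7 stand as its methylene ends. C1 leaves with O8 and the carbonyl oxygen as carbon dioxide.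

Every barrier here is an electronic energy at B3LYP-D3(BJ)/def2-SVP; every barrier is taken from the reactant at its lowest located minimum; every structure stays as optimised in the gas phase; a solvent model changes the energy alone. For this step the calculation gives a barrier of 28.2 kcal/mol in the gas phase and of 23.5 kcal/mol in a conductor-like polarizable continuum model of acetonitrile, and the shift is -4.7 kcal/mol. In the class as counted, 493 steps, eight of ten shifts lie from -4.2 kcal/mol to -0.8 kcal/mol, around a median of -2.4 kcal/mol; this step belongs to those counted and lies below that span. As for a further step of this class, take 2.4 kcal/mol off its barrier in the gas phase to estimate the one in the conductor-like model of acetonitrile, the margin being 1.8 kcal/mol, the span's greatest distance from the median; the margin takes up the spread of the shift: how near a continuum model comes to a real solvent is another matter; with 1.8 kcal/mol of margin on 2.4 kcal/mol, eight cases of ten share the sign of the shift, while its size runs from -4.2 kcal/mol to -0.8 kcal/mol. Carried out on this step, the rule gives 28.2 kcal/mol less 2.4 kcal/mol, that is 25.8 kcal/mol, and the calculation in the conductor-like model of acetonitrile has 23.5 kcal/mol, so that 2.3 kcal/mol lies between the two, outside the margin; the barrier in the gas phase, left as it is, lies 4.7 kcal/mol from the value computed in the conductor-like model of acetonitrile.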